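Which orientation of the azide `CN=[N+]=[N-]` across the alkyne `C#Cc1ccccc1F` has the lower barrier, and how do the two transition states compare?

Start with what the drawn structures show, with labels on the reacting atoms: `C[N:4]=[N+:2]=[N-:7]` and `Fc1ccccc1[C:9]#[CH:6]`. The azide carries its methyl group on N4, N2 is the central nitrogen, and N7 is the terminal nitrogen, which bears no substituent. The alkyne carries a hydrogen on C6 and a phenyl ring on C9, and that ring has a fluorine on the carbon next to the one joined to C9.

Two pairings are possible. In the first, drawn as `C[N:4]=[N+:2]=[N-:7].Fc1ccccc1[C:9]#[CH:6]>>C[n:4]1[n:2][n:7][cH:6][c:9]1-c1ccccc1F`, the substituted carbon goes to the substituted nitrogen. Here N4-C9 forms and N7-C6 forms. In the product `C[n:4]1[n:2][n:7][cH:6][c:9]1-c1ccccc1F` the methyl group and the aryl ring stand on neighbouring ring atoms, N4 and C9. In the second, drawn as `C[N:4]=[N+:2]=[N-:7].Fc1ccccc1[C:9]#[CH:6]>>C[n:4]1[n:2][n:7][c:9](-c2ccccc2F)[cH:6]1`, the substituted carbon goes to the terminal nitrogen. Here N4-C6 forms and N7-C9 forms. In the product `C[n:4]1[cH:6][c:9](-c2ccccc2F)[n:7][n:2]1` C6 stands between N4 and C9, and that carbon keeps the methyl group and the aryl ring apart.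

From the structures alone, the forecaster reasoned that the two orbital interactions would pull in opposite directions. It reasoned that an aryl ring with only an ortho fluorine would not tip this balance decisively. The forecaster expected that the methyl and aryl groups would get in each other's way on the first path as the ring closes. It thought that the fluorine would also force the ring to twist and weaken its conjugation. The forecaster judged that the second path should meet no such contact. The forecaster expected that the substituted carbon at terminal nitrogen path would have the lower barrier, and it guessed a size for the gap.

Unless something else is named, barriers are counted from the separated molecules and given in electronic energy, in the gas phase, at ωB97M-V/def2-TZVP//B3LYP-D3(BJ)/def2-SVP. On the ordering of the two barriers, the blind forecast that the substituted carbon at terminal nitrogen path would have the lower barrier does not hold: the barrier in electronic energy above the separated molecules at ωB97M-V/def2-TZVP//B3LYP-D3(BJ)/def2-SVP in the gas phase on the substituted carbon at terminal nitrogen path, 20.1 kcal/mol, is higher than that on the substituted carbon at substituted nitrogen path, 18.8 kcal/mol. The blind forecast of 1.2 kcal/mol for the gap by which the substituted carbon at terminal nitrogen path would lie below the other, both barriers taken in electronic energy above the separated molecules at ωB97M-V/def2-TZVP//B3LYP-D3(BJ)/def2-SVP in the gas phase, came out 2.5 kcal/mol too large.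

At the transition state of each path the reacting atoms form a ring of five atoms. How far have the forming bonds come there? The bond orders are of Wiberg's kind, in the IAO basis, at B3LYP-D3(BJ)/def2-SVP. N4-C9 stands at 19% of its change in bond order at the transition state of the substituted carbon at substituted nitrogen path, and N7-C6 stands at 24% of its change in bond order. Turning to the other orientation, N4-C6 stands at 25% of its change in bond order at the transition state of the substituted carbon at terminal nitrogen path, and N7-C9 stands at 19% of its change in bond order. The two paths are about the same in the mean share of their change in bond order that the two forming bonds have made and the synchronicity, all at the transition state. In the calculation, the transition state is early in both paths.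

Coming back to the heights of the two saddle points, the barrier in electronic energy above the separated molecules at ωB97M-V/def2-TZVP//B3LYP-D3(BJ)/def2-SVP in the gas phase of the substituted carbon at terminal nitrogen path lies 1.3 kcal/mol above that of the substituted carbon at substituted nitrogen path. On the barriers, the substituted carbon at substituted nitrogen path is favoured over the substituted carbon at terminal nitrogen path, of the paths computed. Past the saddle points lie the two products, and here the reaction energy in electronic energy between the separate, relaxed molecules of the two sides at ωB97M-V/def2-TZVP//B3LYP-D3(BJ)/def2-SVP in the gas phase on the substituted carbon at terminal nitrogen path, -78.1 kcal/mol, is lower than that on the substituted carbon at substituted nitrogen path, -75.5 kcal/mol. Last, the same two saddle points have a second pair of barriers, and the barrier in electronic energy above the separated molecules at B3LYP-D3(BJ)/def2-SVP in the gas phase on the substituted carbon at terminal nitrogen path, 14.9 kcal/mol, is higher than that on the substituted carbon at substituted nitrogen path, 12.9 kcal/mol.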